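`[CH:2]#[N+:5][O-:3].FC(F)(F)[N:7]=[CH2:4]>>FC(F)(F)[N:7]1[CH:2]=[N:5][O:3][CH2:4]1`

`C[C:2]#[N+:5][O-:3].FC(F)(F)[N:7]=[CH2:4]>>C[C:2]1=[N:5][O:3][CH2:4][N:7]1C(F)(F)F`

Each of the two reactions drawn here, read from left to right, is a 1,3-dipolar cycloaddition of a nitrile oxide to an imine.

The single change: the hydrogen member has a hydrogen atom on C2, and the methyl member has a methyl group on C2. Everything else in the two drawings is identical. C2 is itself a reacting atom, so the varied group sits directly on an atom where a new bond forms.

Notes on the molecules, which go for both members. The nitrile oxide is a linear-drawn chain of three atoms: C2 triple-bonded to N5, and N5 singly bonded to O3, with the positive formal charge on N5 and the negative one on O3. The partner is the same imine each time: a methylene carbon, C4, double-bonded to N7, with a trifluoromethyl group on N7.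

Two bonds form: C2-N7 and O3-C4. No bond breaks as drawn. N7-C4 drops to a single bond, and C2-N5, triple in the nitrile oxide, is drawn double in the product.

Each product is a neutral five-membered ring running C2, N5, O3, C4, N7 and back to C2. The trifluoromethyl group stays on N7, and the ring's one double bond lies between C2 and N5.

All barriers here are electronic energies from one level, B3LYP-D3(BJ)/def2-SVP; a barrier means, for both members, the height above the separated molecules; both media are asked on one set of geometries, optimised in the gas phase; which barrier is the lower is said only for gaps over 1.0 kcal/mol.

The barriers in the gas phase are 8.7 kcal/mol for the hydrogen member and 5.0 kcal/mol for the methyl member; the methyl member's is the lower by 3.7 kcal/mol.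

The hydrogen member's barrier stands at 10.1 kcal/mol and the methyl member's at 6.7 kcal/mol in a conductor-like polarizable continuum model of toluene; the gap is 3.4 kcal/mol, and the lower barrier is the methyl member's.

Going from the gas phase to the conductor-like model of toluene, the barrier of the hydrogen member moves by +1.4 kcal/mol, that of the methyl member by +1.7 kcal/mol; taken as the methyl member's barrier less the hydrogen member's, the gap is -3.7 kcal/mol in the gas phase and -3.4 kcal/mol in the conductor-like model of toluene, a move of 0.3 kcal/mol.

With 69 pairs of 60 reactions of this class counted, barriers move by 1.3 kcal/mol in the median, gaps by 0.2 kcal/mol, each taken without its sign; in eight of ten pairs the gap moves by 0.9 kcal/mol at most; of the 58 pairs whose gap is called in the gas phase, the order is kept in the conductor-like model of toluene by 54, turned round by none and too close to call for 4; this pair is among those counted.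

As for a further pair of this class, take the gap in the gas phase as the estimate of the gap in the conductor-like model of toluene, usually to within 0.9 kcal/mol; a single barrier is another matter: its median move, 1.3 kcal/mol, is at least twice the gap's, 0.2 kcal/mol; none of these numbers says how accurate the continuum model is.

For this pair the gap's move is 0.3 kcal/mol: within the 0.9 kcal/mol of eight in ten; the methyl member has the lower barrier in the gas phase and in the conductor-like model of toluene alike: the order holds.

How often such an estimate holds was counted on some computed cases of the class; for further cases it may hold less often.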